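Both carbon atoms at the ends of the step `C/[CH:2]=[N:9]\[NH:8][CH2:3]C>>C[CH2:2]/[N:9]=[NH+:8]/[CH-:3]C` bear a methyl group. C2 also carries one hydrogen and is drawn with a double bond to N9, which has no hydrogen of its own. C3 carries two hydrogens, H3 among them, and is bonded to N8, which bears a hydrogen and links C3 to N9. Two nitrogen atoms stand between the carbon that gives up H3 and the carbon that receives it. Reading the two sides against each other, C3-H3 breaks, C2-H3 forms, and C2-N9 drops to a single bond. The nitrogen-nitrogen bond is drawn double in the product, where N8 has a formal positive charge and C3 a formal negative charge.

The saddle point and the minima on both sides were optimised at B3LYP-D3(BJ)/def2-SVP. The energies at B3LYP/def2-SVP and at ωB97M-V/def2-TZVP are single points on those geometries. This discussion is confined to that one saddle point and passes judgement on none of the three levels. Three questions are open. What barrier does each level give? What reaction energy does each give? By how much does each single-point level stand apart from the geometry's own level?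

What follows is electronic energy at B3LYP-D3(BJ)/def2-SVP in the gas phase wherever nothing else is named, with each barrier counted from the minimum at the reactant end of the path. On that footing the calculation arrives at a barrier of 78.4 kcal/mol in electronic energy above the minimum at the reactant end of the path at B3LYP-D3(BJ)/def2-SVP in the gas phase. Next comes the same basis set with the dispersion term left off, which gives a barrier of 80.4 kcal/mol in electronic energy above the minimum at the reactant end of the path at B3LYP/def2-SVP//B3LYP-D3(BJ)/def2-SVP in the gas phase. A different functional and a different basis set on the same geometries give a barrier of 80.5 kcal/mol in electronic energy above the minimum at the reactant end of the path at ωB97M-V/def2-TZVP//B3LYP-D3(BJ)/def2-SVP in the gas phase.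

The minima at the ends of the path have an energy gap of their own at each level. The geometry's own level has a reaction energy in electronic energy between the minima at the two ends of the path at B3LYP-D3(BJ)/def2-SVP in the gas phase that comes to 20.2 kcal/mol. With the same basis set and the dispersion term left off, the single points yield a reaction energy in electronic energy between the minima at the two ends of the path at B3LYP/def2-SVP//B3LYP-D3(BJ)/def2-SVP in the gas phase that comes to 20.0 kcal/mol. The remaining level yields a reaction energy in electronic energy between the minima at the two ends of the path at ωB97M-V/def2-TZVP//B3LYP-D3(BJ)/def2-SVP in the gas phase that comes to 23.4 kcal/mol.

Last come the shifts in the barrier against the geometry's own level, in the same order. At B3LYP-D3(BJ)/def2-SVP, in electronic energy, the D3(BJ) dispersion term lowers the barrier, counted from the minimum at the reactant end of the path, by 2.1 kcal/mol. For the remaining level, going from B3LYP-D3(BJ)/def2-SVP to ωB97M-V/def2-TZVP//B3LYP-D3(BJ)/def2-SVP, in electronic energy in the gas phase, raises the barrier, counted from the minimum at the reactant end of the path, by 2.1 kcal/mol.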